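The reactant `O[c:7]1[n:4][n:9][o:6][n:2]1` is a five-membered ring made of one carbon, three nitrogens and one oxygen. C7, the only ring carbon, carries a hydroxy group and is bonded to two ring nitrogens, N4 and N2. N4 is joined to N9, N9 to the ring oxygen O6, and O6 to N2, which closes the ring. The products are `[N:9]#[N:4]`, built from N9 and N4, and `[O-:6][N+:2]#[C:7]O`, which keeps the hydroxy group on C7 and the chain from C7 through N2 to O6. Two ring bonds must go for this: C7-N4 breaks and O6-N9 breaks. The reacting atoms are the five ring atoms themselves, so the transition state is a ring of five atoms.

From the structures alone a forecaster expected a single continuous event with no intermediate. The forecaster reasoned that O6-N9 should be the weak link of the ring and should stretch easily. The forecaster thought that C7-N4 would hold on through partial double character, and that the hydroxy group on C7 would reinforce it. It reasoned that O6-N9 would therefore change before C7-N4. The forecaster argued that loss of dinitrogen should release much energy, and that this driving force would pull the transition state toward the reactant side, making it early. The barrier was expected to be held down by the weak nitrogen-oxygen bond, yet the forecaster thought that opening the ring would still carry a cost.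

Two conventions are needed to follow the path. For the bonds, charges are IAO charges and bond orders are Wiberg bond orders in the IAO basis. For the energies, what follows is electronic energy at B3LYP-D3(BJ)/def2-SVP in the gas phase wherever nothing else is named, with each barrier counted from the minimum at the reactant end of the path.

How do the two breaking bonds stand close to the top of the climb? The calculation shows that at 51% of the stretch of the path in which the bonds change the electronic energy at B3LYP-D3(BJ)/def2-SVP in the gas phase is 15.8 kcal/mol above the minimum at the reactant end of the path, with C7-N4 at 1.68 Å (bond order 0.63), O6-N9 at 2.14 Å (0.35). Where does the top itself lie? According to the calculation, the transition state comes at 57% of the stretch of the path in which the bonds change. The climb comes out as a barrier of 16.3 kcal/mol in electronic energy above the minimum at the reactant end of the path at B3LYP-D3(BJ)/def2-SVP in the gas phase. On the same geometries the calculation also gives a barrier of 25.5 kcal/mol in electronic energy above the minimum at the reactant end of the path at ωB97M-V/def2-TZVP//B3LYP-D3(BJ)/def2-SVP in the gas phase. On the height of the climb, the blind forecast of 27.0 kcal/mol for the barrier in electronic energy above the minimum at the reactant end of the path at B3LYP-D3(BJ)/def2-SVP in the gas phase came out 10.7 kcal/mol too high. On the place of the saddle point, the blind forecast that the transition state would be early does not hold: judged by how far the bond changes have come, the transition state is late.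

Beyond the top the thing to look at is what still ties the two fragments to each other across the opened ring. The calculation finds that at 77% of the stretch of the path in which the bonds change the electronic energy at B3LYP-D3(BJ)/def2-SVP in the gas phase is 11.9 kcal/mol above the minimum at the reactant end of the path, with C7-N4 at 2.08 Å (bond order 0.20), O6-N9 at 2.33 Å (0.14).

What is the course of the path as a whole? Here the blind forecast that the path would run in one stage holds: the path runs in one stage. The remaining question concerns the sequence of the two cleavages. For the nitrogen-oxygen bond the calculation gives that O6-N9 reaches half of its change at 29% of the stretch of the path in which the bonds change, and for the carbon-nitrogen bond that C7-N4 reaches half of its change at 52% of that stretch. On the sequence, the blind forecast that O6-N9 would change before C7-N4 along the path has the numbers leaning for it: they put O6-N9 ahead, though not by enough on every measure for a firm call.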